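`O=C1C[N:2]2[C@H]1[CH2:8]2`

Question: how does the hydrogen H8 pass from C8 to N2 in `O=C1CN2C[C@@H]12`, where does the transition state lie, and how high is the barrier?

Begin with the structures as drawn. The reactant `O=C1C[N:2]2[C@H]1[CH2:8]2` is a fused bicycle: a four-membered ring that holds a ketone shares one bond with a three-membered ring that holds the nitrogen N2. C8 is the methylene carbon of the three-membered ring. It is bonded to N2 and to the stereocentre at the ring fusion, and it carries H8. N2 has three carbon neighbours and no hydrogen. In the product `O=C1C[NH+:2]2[C@H]1[CH-:8]2` N2 carries the former H8 and a formal positive charge, and C8 carries a formal negative charge. Two bonds change: C8-H8 breaks and N2-H8 forms. C8 and N2 are already bonded, so the reacting atoms form a ring of three atoms at the transition state.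

What would one expect from the structures alone? The forecaster reasoned that separating charge without any surrounding medium would be costly, so that the step should be strongly endothermic. From this it inferred that the transition state should be late. The forecaster argued that the hydrogen could not be well bonded to both atoms at once in so tight a triangle, so the bond to carbon should stretch ahead of the making of the bond to nitrogen. The forecaster thought that nothing pointed to a hidden intermediate, so the path should run in one stage. For the barrier the forecaster assumed a high intrinsic cost of such a shift, and it expected some relief from the nearby carbonyl group.

Now the path itself. A word on conventions: unless something else is named, an energy here is an electronic energy at B3LYP-D3(BJ)/def2-SVP in the gas phase, and a barrier is counted from the minimum at the reactant end of the path. For the bonds, the bond orders are of Wiberg's kind, in the IAO basis.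

Look at where H8 stands near the start of the bond changes. The calculation gives this position: 6% into the stretch of the path in which the bonds change, the electronic energy at B3LYP-D3(BJ)/def2-SVP in the gas phase stands at 42.1 kcal/mol above the minimum at the reactant end of the path; N2-H8 is 1.66 Å long (bond order 0.06), C8-H8 is 1.11 Å long (0.87).

Next, where is the top of the path? According to the calculation, the transition state comes at 55% of the stretch of the path in which the bonds change. On the position: the blind forecast that the transition state would be late holds: judged by how far the bond changes have come, the transition state is late.

How high is that top? The calculation gives a 67.1 kcal/mol barrier in electronic energy above the minimum at the reactant end of the path at B3LYP-D3(BJ)/def2-SVP in the gas phase. With the second functional on the same geometries it gives a 66.6 kcal/mol barrier in electronic energy above the minimum at the reactant end of the path at ωB97M-V/def2-TZVP//B3LYP-D3(BJ)/def2-SVP in the gas phase. On the height: the blind forecast of 52.0 kcal/mol for the barrier in electronic energy above the minimum at the reactant end of the path at B3LYP-D3(BJ)/def2-SVP in the gas phase came out 15.1 kcal/mol too low.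

Do the two bonds change one by one? In the calculation, C8-H8 reaches half of its change at 46% of the stretch of the path in which the bonds change, and N2-H8 reaches half of its change at 47% of that stretch. On the sequence: the blind forecast that C8-H8 would change before N2-H8 along the path stays open: the calculation does not settle it. On the number of stages: the forecast that the path would run in one stage holds: along the path the bonds change in one stage.

Last, look at H8 near the product end, where its distances to both neighbours and the energy are the things to read. There the calculation finds that 95% into the stretch of the path in which the bonds change, the electronic energy at B3LYP-D3(BJ)/def2-SVP in the gas phase stands at 63.0 kcal/mol above the minimum at the reactant end of the path; N2-H8 is 1.04 Å long (bond order 0.82), C8-H8 is 1.87 Å long (0.06).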